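Read as drawn, the dipole `CC(=O)[C:1]#[N+:2][N-:3]C` carries an acetyl group on C1 and a methyl group on N3, with N2 between them. The partner `Br[C:7]#[CH:8]` is an alkyne with bromine on C7 and a hydrogen on C8. In the product `CC(=O)[c:1]1[n:2][n:3](C)[cH:8][c:7]1Br` a new bond C1-C7 forms and a new bond N3-C8 forms, so a ring closes in which the bromine-bearing carbon stands next to the acetyl-bearing one.

From these structures the forecaster reasoned that the acetyl group should make the dipole a poorer electron donor. It thought that bromine would leave the alkyne a weak acceptor. The forecaster argued that alkynes should react more slowly than alkenes, and that bending the alkyne toward the saddle-point geometry would cost more. For the reaction energy the forecaster reasoned that two pi bonds would be traded for two sigma bonds, and that the ring should gain its cyclic stabilisation at once.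

A convention is needed before any energy is quoted: barriers are counted from the separated molecules; unless something else is named they are given in electronic energy, in the gas phase, at ωB97M-V/def2-TZVP//B3LYP-D3(BJ)/def2-SVP. In that convention the saddle point corresponds to a barrier of 9.9 kcal/mol in electronic energy above the separated molecules at ωB97M-V/def2-TZVP//B3LYP-D3(BJ)/def2-SVP in the gas phase. On this quantity, the blind forecast of 14.0 kcal/mol for the barrier in electronic energy above the separated molecules at ωB97M-V/def2-TZVP//B3LYP-D3(BJ)/def2-SVP in the gas phase was 4.1 kcal/mol too high. The step as a whole has a reaction energy of -117.5 kcal/mol in electronic energy between the separate, relaxed molecules of the two sides at ωB97M-V/def2-TZVP//B3LYP-D3(BJ)/def2-SVP in the gas phase. The blind forecast of -62.0 kcal/mol for the reaction energy in electronic energy between the separate, relaxed molecules of the two sides at ωB97M-V/def2-TZVP//B3LYP-D3(BJ)/def2-SVP in the gas phase was 55.5 kcal/mol too high.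

The same saddle point can be quoted in other kinds of energy. As the first correction, going from electronic energy to electronic energy with zero-point energy at B3LYP-D3(BJ)/def2-SVP in the gas phase moves the barrier, counted from the separated molecules, by 0.6 kcal/mol, which counts as about the same. The enthalpy of activation is the difference in enthalpy between the transition state and the chosen starting point, that is, the electronic energy difference with zero-point and thermal contributions added. For this step, going from electronic energy to enthalpy at B3LYP-D3(BJ)/def2-SVP in the gas phase moves the barrier, counted from the separated molecules, by 0.1 kcal/mol, which counts as about the same. With the free energy the number changes: going from electronic energy to free energy (harmonic, 1 atm) at B3LYP-D3(BJ)/def2-SVP in the gas phase raises the barrier, counted from the separated molecules, by 12.0 kcal/mol. With the other treatment of the low modes, going from electronic energy to free energy (low modes after Grimme, 1 atm) at B3LYP-D3(BJ)/def2-SVP in the gas phase raises the barrier, counted from the separated molecules, by 12.2 kcal/mol. Changing the standard state, the calculation yields a barrier of 20.0 kcal/mol in free energy (harmonic, 1 M) above the separated molecules at ωB97M-V/def2-TZVP//B3LYP-D3(BJ)/def2-SVP in the gas phase.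

There remains the question of where the count begins. The two partners form a complex ahead of the saddle point, and from there the climb is a barrier of 14.5 kcal/mol in electronic energy above the complex of the two partners at ωB97M-V/def2-TZVP//B3LYP-D3(BJ)/def2-SVP in the gas phase. In free energy the same starting point leads to a barrier of 17.2 kcal/mol in free energy (harmonic, 1 M) above the complex of the two partners at ωB97M-V/def2-TZVP//B3LYP-D3(BJ)/def2-SVP in the gas phase. At the level of the geometry optimisation, counted from the complex of the two partners the barrier in electronic energy at B3LYP-D3(BJ)/def2-SVP in the gas phase is 6.5 kcal/mol higher than counted from the separated molecules. The depth of the complex is no sharp number here: in a double-zeta basis close partners borrow each other's basis functions, and that lowers both the complex and the transition state by a few kcal/mol against the separated molecules.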